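`C1CC1/[CH:4]=[S+:8]/[O-:3].COC(=O)C[C:1]#[CH:5]`

Look at the two molecules before anything else, class. In the sulfine, C4 carries one hydrogen and a cyclopropyl ring, and it is double-bonded to S8. S8 carries O3, with a formal plus charge on sulfur and a formal minus charge on oxygen. In the alkyne, C5 is the terminal carbon and carries a hydrogen. C1 carries a methylene group, and that methylene leads on to the methyl ester group. Here is the reaction as drawn: `C1CC1/[CH:4]=[S+:8]/[O-:3].COC(=O)C[C:1]#[CH:5]>>COC(=O)C[C:1]1=[CH:5][O:3][S:8][C@@H:4]1C1CC1`.

As drawn, from left to right, this step is a 1,3-dipolar cycloaddition of a sulfine (a thiocarbonyl oxide) to an alkyne. This sulfine has two forms, and this step starts from the one with the larger group on carbon across from the oxygen; its barrier and reaction energy count from that form alone.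

What changes? Two new bonds form, C4-C1 and O3-C5. The C4-S8 double bond drops to a single bond, and the C1-C5 triple bond ends as the double bond of the ring. At the transition state the reacting atoms form a ring of five atoms.

How high is the barrier, then? You will see that one saddle point can be quoted as several numbers, all correct, and you need to know which one you are reading. Here is our convention: energies are given in electronic energy at ωB97M-V/def2-TZVP//B3LYP-D3(BJ)/def2-SVP in the gas phase and a barrier is counted from the separated molecules, unless something else is named. For this saddle point the calculation gives a 20.7 kcal/mol barrier at ωB97M-V/def2-TZVP//B3LYP-D3(BJ)/def2-SVP in the gas phase, in electronic energy, above the separated molecules.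

What happens once the kind of energy changes? Start with zero-point energy, where you find a 22.2 kcal/mol barrier at ωB97M-V/def2-TZVP//B3LYP-D3(BJ)/def2-SVP in the gas phase, in electronic energy with zero-point energy, above the separated molecules. Seen as a shift, going from electronic energy to electronic energy with zero-point energy at B3LYP-D3(BJ)/def2-SVP in the gas phase raises the barrier, counted from the separated molecules, by 1.5 kcal/mol.

Now enthalpy. The enthalpy of activation is the enthalpy of the transition state minus that of the reactants, which takes in zero-point energy, thermal energy and the pressure-volume term. This step shows a 21.5 kcal/mol barrier at ωB97M-V/def2-TZVP//B3LYP-D3(BJ)/def2-SVP in the gas phase, in enthalpy, above the separated molecules. As a shift, going from electronic energy to enthalpy at B3LYP-D3(BJ)/def2-SVP in the gas phase moves the barrier, counted from the separated molecules, by 0.8 kcal/mol: the two values count as about the same.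

And free energy? The saddle point stands at a 35.3 kcal/mol barrier at ωB97M-V/def2-TZVP//B3LYP-D3(BJ)/def2-SVP in the gas phase, in free energy (harmonic, 1 atm), above the separated molecules. Viewed as a shift, going from electronic energy to free energy (harmonic, 1 atm) at B3LYP-D3(BJ)/def2-SVP in the gas phase raises the barrier, counted from the separated molecules, by 14.6 kcal/mol. Treat the low modes differently and you have a 36.1 kcal/mol barrier at ωB97M-V/def2-TZVP//B3LYP-D3(BJ)/def2-SVP in the gas phase, in free energy (low modes after Grimme, 1 atm), above the separated molecules. Then comes the standard state, with a 33.5 kcal/mol barrier at ωB97M-V/def2-TZVP//B3LYP-D3(BJ)/def2-SVP in the gas phase, in free energy (harmonic, 1 M), above the separated molecules. Its low-mode partner is a 34.2 kcal/mol barrier at ωB97M-V/def2-TZVP//B3LYP-D3(BJ)/def2-SVP in the gas phase, in free energy (low modes after Grimme, 1 M), above the separated molecules.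

What if you hold the structures still and vary the method? Keeping the structures of the saddle point and of the minima on both sides as B3LYP-D3(BJ)/def2-SVP gave them, the barrier in electronic energy above the separated molecules in the gas phase is 9.9 kcal/mol at B3LYP-D3(BJ)/def2-SVP, 15.4 kcal/mol at M06-2X/6-311+G(d,p), 21.1 kcal/mol at M06-2X/def2-TZVP, 9.6 kcal/mol at PBE0-D3(BJ)/def2-SVP and 20.7 kcal/mol at ωB97M-V/def2-TZVP. Take these one pair at a time: from B3LYP-D3(BJ)/def2-SVP to M06-2X/6-311+G(d,p)//B3LYP-D3(BJ)/def2-SVP the barrier, counted from the separated molecules, rises by 5.5 kcal/mol; both barriers are in electronic energy in the gas phase. The second pair: from B3LYP-D3(BJ)/def2-SVP to M06-2X/def2-TZVP//B3LYP-D3(BJ)/def2-SVP the barrier, counted from the separated molecules, rises by 11.2 kcal/mol; both barriers are in electronic energy in the gas phase. And the third: from B3LYP-D3(BJ)/def2-SVP to PBE0-D3(BJ)/def2-SVP//B3LYP-D3(BJ)/def2-SVP the barrier, counted from the separated molecules, moves by 0.3 kcal/mol: the two values count as about the same; both barriers are in electronic energy in the gas phase.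

Last, what about the surroundings? Four continuum models are on hand, two for each solvent. For the first solvent, the barrier, counted from the separated molecules, rises by 5.1 kcal/mol on the way from the gas phase into a conductor-like polarizable continuum model of acetonitrile, at B3LYP-D3(BJ)/def2-SVP, in electronic energy. Its second model tells you that the barrier, counted from the separated molecules, rises by 5.1 kcal/mol on the way from the gas phase into the SMD (solvation model based on density) continuum model of acetonitrile, at B3LYP-D3(BJ)/def2-SVP, in electronic energy. For the other solvent, the barrier, counted from the separated molecules, rises by 2.8 kcal/mol on the way from the gas phase into a conductor-like polarizable continuum model of toluene, at B3LYP-D3(BJ)/def2-SVP, in electronic energy. There, the second model tells you that the barrier, counted from the separated molecules, rises by 3.2 kcal/mol on the way from the gas phase into the SMD (solvation model based on density) continuum model of toluene, at B3LYP-D3(BJ)/def2-SVP, in electronic energy.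

Where does the step lead? It ends in `COC(=O)CC1=COS[C@@H]1C1CC1`. The step has a -47.0 kcal/mol reaction energy at ωB97M-V/def2-TZVP//B3LYP-D3(BJ)/def2-SVP in the gas phase, in electronic energy, between the minima at the two ends of the path. It also has a -56.3 kcal/mol reaction energy at B3LYP-D3(BJ)/def2-SVP in the gas phase, in electronic energy, between the minima at the two ends of the path.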